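`CCOC(=O)[C@H:9]1[CH:4]=[N:5][CH2:3]1>>CCOC(=O)/[CH:9]=[CH:4]\[N:5]=[CH2:3]`

`C[Si](C)(C)[C@@H:9]1[CH:4]=[N:5][CH2:3]1>>C[Si](C)(C)/[CH:9]=[CH:4]\[N:5]=[CH2:3]`

Read from left to right, both reactions drawn here are of one class: each is a four-electron ring opening of a 1-azetine.

What stays the same in both reactions is the ring and the set of bonds that change. Each reactant is a four-membered ring of three carbons and one nitrogen, with one substituent. Around the ring, C9 is bonded to C4, C4 is doubly bonded to N5, N5 is bonded to the methylene carbon C3, and C3 is bonded to C9. In both reactions C9-C3 breaks and the ring opens. C9-C4 rises to a double bond, N5-C3 rises to a double bond, and C4-N5 drops to a single bond. The one group that is changed sits on C9, an atom of the breaking bond: an ester group bonded through its carbonyl carbon in the ethoxycarbonyl member, a silicon atom bearing three methyl groups in the trimethylsilyl member. Each product is an open chain running from the methylene end C3 through N5 and C4 to C9, which still bears its group.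

Either member's barrier starts from the reactant at its lowest located minimum; the numbers compared are electronic energies at B3LYP-D3(BJ)/def2-SVP; the energies in both media rest on the geometries optimised in the gas phase; at 1.0 kcal/mol or less a gap counts as too close to call.

The ethoxycarbonyl member's barrier stands at 31.6 kcal/mol and the trimethylsilyl member's at 30.4 kcal/mol in the gas phase: the two lie 1.2 kcal/mol apart, and the trimethylsilyl member has the lower barrier.

In a conductor-like polarizable continuum model of acetonitrile the calculation gives 31.1 kcal/mol for the ethoxycarbonyl member and 31.4 kcal/mol for the trimethylsilyl member; with 0.3 kcal/mol between the two, the barriers are too close to call.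

The ethoxycarbonyl member's barrier moves by -0.5 kcal/mol from the gas phase to the conductor-like model of acetonitrile, the trimethylsilyl member's by +1.0 kcal/mol; the gap, the trimethylsilyl member's barrier less the ethoxycarbonyl member's, goes from -1.2 kcal/mol to +0.3 kcal/mol: a move of 1.5 kcal/mol.

With 399 pairs of 336 reactions of this class counted, 0.4 kcal/mol is the median size of a barrier's move and 0.4 kcal/mol that of a gap's; eight of ten gaps move by 0.9 kcal/mol or less; of the 266 pairs whose gap is called in the gas phase, the order is kept in the conductor-like model of acetonitrile by 248, turned round by none and too close to call for 18; this pair is among those counted.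

Where a further pair of the class comes in, the gap in the conductor-like model of acetonitrile is estimated as the gap in the gas phase, plus or minus 0.9 kcal/mol in eight cases of ten; the barriers themselves move no further in this class: 0.4 kcal/mol in the median against 0.4 kcal/mol; these numbers leave aside how near the continuum model comes to the truth.

The gap of this pair moves by 1.5 kcal/mol, which lies beyond the 0.9 kcal/mol of eight in ten; the pair's order, called in the gas phase, comes too close to call in the conductor-like model of acetonitrile.

How often such an estimate holds was counted on some computed cases of the class; for further cases it may hold less often.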